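What is actually drawn? The step is `[H]/N=[C:1](\C)[CH2:6][N:2]=[O:5]>>[H]/N=[C:1](\C)[N+:2]([O-:5])=[CH2:6]`. On the left, C1 is an imine carbon: it carries a methyl group and a double bond to an imino nitrogen, and its third neighbour is the methylene carbon C6. Next to C6 stands N2, the nitrogen of a nitroso group, double-bonded to O5. On the right, C1 keeps its methyl group and its imino nitrogen but is joined to N2, which bears a formal positive charge. O5 bears a formal negative charge, and C6 is now a methylene end double-bonded to N2.

Which group moves? The drawing answers that without any computer: C1 loses C6 as a neighbour and gains N2, while O5 stays on N2 on both sides. So C1-N2 forms and C6-C1 breaks. C6-N2 rises to a double bond, and N2-O5 drops to a single bond. At the transition state three of the four labelled atoms form a ring, and one changing bond lies outside it.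

What can be said of the route from the structures alone? Only an expectation. The forecaster reasoned, mistakenly, that the imino nitrogen would push electron density into C1; on balance an imine's nitrogen draws density away from its carbon. It thought that N2 would be electrophilic. From the structures one would expect C1 to be able to bond partly to two neighbours at once. The forecaster expected C1 to reach toward N2 first and expected C6-C1 to let go only afterwards. The forecaster pictured a path in two stages, with a distinct second phase that would finish breaking the old bond. It judged that the transition state would be central. The forecaster expected the more stable product to help the barrier somewhat. It reasoned that a three-centre shift of carbon would still be costly. The forecaster then guessed a figure for the barrier.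

What has to be known is four things: the place of the transition state, the height of the barrier, the sequence of the two bonds and the shape of the path. The yardsticks come first. For energies, barriers are counted from the minimum at the reactant end of the path; unless something else is named they are given in electronic energy, in the gas phase, at B3LYP-D3(BJ)/def2-SVP. For bonds, the bond orders are of Wiberg's kind, in the IAO basis.

Where do the atoms stand on the way up? The bonds to watch are the pair around C1, the one that forms and the one that breaks. At 24% of the stretch of the path in which the bonds change the electronic energy at B3LYP-D3(BJ)/def2-SVP in the gas phase is 29.6 kcal/mol above the minimum at the reactant end of the path, with C1-N2 at 1.99 Å (bond order 0.16), C6-C1 at 1.78 Å (0.73).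

Now the question that matters most: where is the top of the climb? The transition state comes at 50% of the stretch of the path in which the bonds change. And what does the molecule look like at that top? The same pair of bonds is the thing to inspect. At 50% of the stretch of the path in which the bonds change the electronic energy at B3LYP-D3(BJ)/def2-SVP in the gas phase is 44.8 kcal/mol above the minimum at the reactant end of the path, with C1-N2 at 1.82 Å (bond order 0.43), C6-C1 at 1.99 Å (0.42). The blind forecast that the transition state would be central holds: judged by how far the bond changes have come, the transition state is central.

A sceptic also wants the height stated on its own, and at a second level of theory. The calculation gives a barrier of 44.8 kcal/mol in electronic energy above the minimum at the reactant end of the path at B3LYP-D3(BJ)/def2-SVP in the gas phase. Right beside it stands a barrier of 48.5 kcal/mol in electronic energy above the minimum at the reactant end of the path at ωB97M-V/def2-TZVP//B3LYP-D3(BJ)/def2-SVP in the gas phase. On the height, the blind forecast of 42.0 kcal/mol for the barrier in electronic energy above the minimum at the reactant end of the path at B3LYP-D3(BJ)/def2-SVP in the gas phase came out 2.8 kcal/mol too low.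

Do the two bonds change together, or one after the other? What is needed is the place at which each reaches the midpoint of its own change. C1-N2 reaches half of its change at 51% of the stretch of the path in which the bonds change; C6-C1 reaches half of its change at 46% of that stretch. Turning to the sequence: the blind forecast that C1-N2 would change before C6-C1 along the path stays open: the calculation does not settle it. The forecast that the path would run in two stages does not hold: along the path the bonds change in one stage.

One more look is needed, past the top, at the same pair of bonds. At 96% of the stretch of the path in which the bonds change the electronic energy at B3LYP-D3(BJ)/def2-SVP in the gas phase is 12.1 kcal/mol above the minimum at the reactant end of the path, with C1-N2 at 1.57 Å (bond order 0.81), C6-C1 at 2.25 Å (0.04). At 96% of that stretch the path is not yet at its end: the energy there lies 19.9 kcal/mol above the minimum at the product end of the path. Overall, the step has a reaction energy of -7.8 kcal/mol in electronic energy between the minima at the two ends of the path at B3LYP-D3(BJ)/def2-SVP in the gas phase.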